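In `CC([CH:7]=[O:3])[C:8](C)([OH:1])[CH2:6]C` the carbon C8 bears four things: a methyl group, the hydroxyl group O1-H1, the methylene C6 of an ethyl group, and the carbon that links it to the aldehyde. That linking carbon carries a methyl group of its own and the formyl carbon C7, which is doubly bonded to O3. So the hydroxyl hydrogen H1 and the carbonyl oxygen O3 belong to one chain, and so do C6 and C7.

What has to change to reach `CC([CH:7]([OH:3])[CH2:6]C)[C:8](C)=[O:1]`? The ethyl group leaves C8 and arrives at C7: C6-C8 breaks and C7-C6 forms. The hydrogen changes its oxygen: O1-H1 breaks and O3-H1 forms. C8-O1 rises to a double bond, and C7-O3 drops to a single bond. The tertiary alcohol becomes a methyl ketone and the aldehyde becomes a secondary alcohol.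

How are these atoms arranged where the energy is at its top? At the saddle point the reacting atoms form a ring of six atoms.

How high does that saddle point lie, and from where is the height counted? For everything below, the level is B3LYP-D3(BJ)/def2-SVP in the gas phase and the energies are given in electronic energy, unless something else is named; a barrier is counted from the minimum at the reactant end of the path. At the level of the geometry itself the climb comes out as a 59.2 kcal/mol barrier in electronic energy above the minimum at the reactant end of the path at B3LYP-D3(BJ)/def2-SVP in the gas phase. The two ends of the path are separated by a reaction energy of -4.1 kcal/mol in electronic energy between the minima at the two ends of the path at B3LYP-D3(BJ)/def2-SVP in the gas phase.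

What does the level of the same name give when its dispersion term is left away, on the same optimised structures? The single points yield a 60.7 kcal/mol barrier in electronic energy above the minimum at the reactant end of the path at B3LYP/def2-SVP//B3LYP-D3(BJ)/def2-SVP in the gas phase. Set against the geometry's own level, in electronic energy in the gas phase, the change from B3LYP-D3(BJ)/def2-SVP to B3LYP/def2-SVP//B3LYP-D3(BJ)/def2-SVP raises the barrier, counted from the minimum at the reactant end of the path, by 1.5 kcal/mol. For the product side the same single points give a reaction energy of -4.0 kcal/mol in electronic energy between the minima at the two ends of the path at B3LYP/def2-SVP//B3LYP-D3(BJ)/def2-SVP in the gas phase.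

What is the answer of the remaining level, which has another name in both of its parts? Here the saddle point stands at a 66.1 kcal/mol barrier in electronic energy above the minimum at the reactant end of the path at ωB97M-V/def2-TZVP//B3LYP-D3(BJ)/def2-SVP in the gas phase. The ends of the path differ by a reaction energy of -2.9 kcal/mol in electronic energy between the minima at the two ends of the path at ωB97M-V/def2-TZVP//B3LYP-D3(BJ)/def2-SVP in the gas phase. As for the distance to the level of the geometry, in electronic energy in the gas phase, the change from B3LYP-D3(BJ)/def2-SVP to ωB97M-V/def2-TZVP//B3LYP-D3(BJ)/def2-SVP raises the barrier, counted from the minimum at the reactant end of the path, by 6.9 kcal/mol.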